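On the left of `C[C:3]#[N+:7][N-:4]/[C:8](C)=[C:9](/C1CCC1)[CH3:5]>>C/[CH:3]=[N:7]/[N:4]=[C:8](/C)[C:9](C1CCC1)=[CH2:5]`, C3 carries a methyl group and is bonded to N7, which bears the formal positive charge. N4 bears the formal negative charge and links N7 to C8. C8 carries a second methyl group and is double-bonded to C9, and C9 bears a cyclobutyl group and the methyl carbon C5, which holds H5. Across the drawn step, the C5-H5 bond breaks and the H5-C3 bond forms. C5-C9 rises to a double bond, C8-N4 rises to a double bond, and C9-C8 drops to a single bond. N7-C3 is drawn triple on the left and double on the right. As drawn, from left to right, this step is a [1,6] shift of hydrogen from a methyl group, cis to the dipole on the far carbon of the vinyl group, to the nitrile carbon of an N-vinyl nitrile imine, giving an azine. This shift is one of two rival steps of this nitrile imine, and this calculation does not show it to beat the other, ring closure to a 4H-pyrazole.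

The saddle point and the minima on both sides were optimised at B3LYP-D3(BJ)/def2-SVP in the gas phase. How high is the barrier to carrying H5 across to C3, and how far does that number differ from level to level on these same structures? Unless something else is named, an energy here is an electronic energy at B3LYP-D3(BJ)/def2-SVP in the gas phase and a barrier is counted from the reactant at its lowest located minimum. Each further level is a single point on those optimised structures. Set against B3LYP-D3(BJ)/def2-SVP, B3LYP/6-31G(d)//B3LYP-D3(BJ)/def2-SVP moves the barrier, counted from the reactant at its lowest located minimum, by 0.8 kcal/mol: the two values count as about the same; both barriers are in electronic energy in the gas phase. Next, set against B3LYP-D3(BJ)/def2-SVP, ωB97X-D/def2-SVP//B3LYP-D3(BJ)/def2-SVP moves the barrier, counted from the reactant at its lowest located minimum, by 0.4 kcal/mol: the two values count as about the same; both barriers are in electronic energy in the gas phase. The barriers themselves come now, beginning at the level of the optimisation. One set of structures, the saddle point and the minima on both sides as optimised at B3LYP-D3(BJ)/def2-SVP, gives a barrier in electronic energy above the reactant at its lowest located minimum in the gas phase of 22.9 kcal/mol at B3LYP-D3(BJ)/def2-SVP, 23.7 kcal/mol at B3LYP/6-31G(d) and 23.3 kcal/mol at ωB97X-D/def2-SVP.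

How far apart in energy do the two ends of the step stand? On the optimised structures, the calculation has a reaction energy of -21.2 kcal/mol at B3LYP-D3(BJ)/def2-SVP in the gas phase, in electronic energy, between the reactant and the product, each at its lowest located minimum. The next single point brings a reaction energy of -21.9 kcal/mol at B3LYP/6-31G(d)//B3LYP-D3(BJ)/def2-SVP in the gas phase, in electronic energy, between the reactant and the product, each at its lowest located minimum. The remaining single point gives a reaction energy of -24.4 kcal/mol at ωB97X-D/def2-SVP//B3LYP-D3(BJ)/def2-SVP in the gas phase, in electronic energy, between the reactant and the product, each at its lowest located minimum.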